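A first thought comes from the drawing alone: `CO[C:4](=[CH2:5])/[C:3]([Si](C)(C)C)=[CH:8]\[CH3:1]>>CO/[C:4]([CH3:5])=[C:3](\[Si](C)(C)C)[CH:8]=[CH2:1]`. As drawn, from left to right, this step is a [1,5]-sigmatropic hydrogen shift. The forecaster reasoned that the substituents would take no direct part in this shift, with both of them attached to interior carbons of the chain.

As drawn, the methoxy group stands on C4, the trimethylsilyl group stands on C3, C1 is a methyl carbon and C5 is a terminal methylene carbon. H1-C1 breaks and H1-C5 forms. C1-C8 rises to a double bond, C3-C4 rises to a double bond, C8-C3 drops to a single bond and C4-C5 drops to a single bond.

The forecaster reasoned that the methoxy group should help the hydrogen arrive at C5 by making that carbon slightly more nucleophilic. The forecaster judged that the trimethylsilyl group would be mildly stabilizing toward charge on neighbouring carbons. The forecaster concluded that the barrier should lie only slightly under that of the unsubstituted parent diene, since a carbon-hydrogen bond would have to be partly broken on the way up. The forecaster judged that reactant and product would lie close in energy, since both would be conjugated dienes. A step that balanced should have a central transition state, with the migrating hydrogen roughly equidistant from C1 and C5. Each of those two distances was expected to be somewhat longer than a normal carbon-hydrogen bond.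

To put energies on the step, one convention applies: the setting, unless another is named: electronic energy, B3LYP-D3(BJ)/def2-TZVP//B3LYP-D3(BJ)/def2-SVP, the gas phase, with a barrier measured from the minimum at the reactant end of the path. For the step as a whole the calculation yields a reaction energy of 3.1 kcal/mol at B3LYP-D3(BJ)/def2-TZVP//B3LYP-D3(BJ)/def2-SVP in the gas phase, in electronic energy, between the minima at the two ends of the path. At this level and between these minima, the step is somewhat more uphill than the forecast of a reactant and product close in energy suggested. The climb comes out as a barrier of 36.6 kcal/mol at B3LYP-D3(BJ)/def2-TZVP//B3LYP-D3(BJ)/def2-SVP in the gas phase, in electronic energy, above the minimum at the reactant end of the path. The blind forecast of 34.0 kcal/mol for the barrier in electronic energy above the minimum at the reactant end of the path at B3LYP-D3(BJ)/def2-TZVP//B3LYP-D3(BJ)/def2-SVP in the gas phase proved 2.6 kcal/mol too low.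

The bond that is lost comes next. The optimised structure starts with H1-C1 measuring 1.10 Å at the reactant end of the path, and the path then reaches H1-C1 measuring 1.44 Å at the transition state. The forecast of 1.42 Å for H1-C1 proved 0.02 Å too short, which counts as a hit.

On the receiving side, the same saddle point has H1-C5 measuring 1.43 Å. The forecast of 1.43 Å for H1-C5 proved exactly right, which counts as a hit. The path ends with H1-C5 measuring 1.09 Å at the product end of the path.

For the changes in the bonds, by bond order is meant the Wiberg bond order in the IAO basis, by charge the IAO charge, at B3LYP-D3(BJ)/def2-SVP. The two bonds to the migrating hydrogen stand at a bond order of 0.45 for H1-C1 at the transition state and a bond order of 0.46 for H1-C5. The C1 end of the chain has a bond order of 1.37 for C1-C8 and a bond order of 1.47 for C8-C3. The C5 end has a bond order of 1.35 for C3-C4 and a bond order of 1.33 for C4-C5.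

How far have the two bonds come? H1-C1 has covered 53% of the way to its product bond order, and H1-C5 has covered 49% of the way to its product bond order. The two forming and breaking bonds have made 51% of their change in bond order on average, and the calculation assigns a synchronicity of 0.96 at the transition state. At the transition state, H1-C1 and H1-C5 are about equally far along. Along the path H1-C1 and H1-C5 change together, and the path has a single stage. The blind forecast that the transition state would be central holds: this is a central transition state.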